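Two bonds have to be made in `C=[C:6]=[O:1].C[Si](C)(C)[CH:3]=[C:2]=O>>C=[C:6]1[O:1][C:2](=O)[C@@H:3]1[Si](C)(C)C`: C3-C6 and C2-O1.

The step drawn here, read from left to right, is a [2+2] cycloaddition of two ketenes to a 4-alkylidene beta-lactone (the diketene type).

What are the two molecules? One is `C=[C:6]=[O:1]`, the parent ketene, with a methylene end on C6 and a terminal oxygen, O1, at its other end. The other is `C[Si](C)(C)[CH:3]=[C:2]=O`, a ketene that bears a trimethylsilyl group. In this silyl ketene, C3 carries that group and one hydrogen, and C2 carries a terminal oxygen that has no label.

Which atoms does each ketene offer? The parent ketene offers C6 and O1, the two atoms of its carbon-oxygen double bond. The silyl ketene offers C3 and C2, the two atoms of its carbon-carbon double bond. Each partner therefore reacts through a different kind of double bond. The methylene carbon of the parent ketene and the unlabelled oxygen of the silyl ketene stand outside the bonds that change.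

What happens to the two double bonds that react? C3-C2 drops to a single bond. C6-O1 drops to a single bond. Both pairs of atoms stay joined, so nothing comes apart in the drawn reaction.

How does each reacting atom's set of neighbours change? C3 starts with silicon, hydrogen and C2, and the new bond to C6 gives it a fourth neighbour. C6 starts with the methylene carbon and O1, and gains C3. C2 starts with C3 and the unlabelled oxygen, and gains O1. O1 starts with C6 alone, and gains C2.

What does the product look like? The molecule `C=[C:6]1[O:1][C:2](=O)[C@@H:3]1[Si](C)(C)C` holds a four-membered ring of three carbons and one oxygen. Reading round it gives C3, C6, O1, C2 and back to C3. C2 is now the carbonyl carbon of a lactone, and O1 is its ring oxygen. C6 carries the methylene group through a double bond outside the ring. C3 carries four different groups and is drawn with one configuration.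

What sits on the atoms of the two new bonds? C3 bears the trimethylsilyl group directly, beside its hydrogen. C6 bears the methylene group. C2 bears the carbonyl oxygen, and O1 bears nothing beyond its two ring bonds. Silicon stays on C3 in the product, and its three methyl groups stay on silicon.

A bond's progress is the share made of its change in Wiberg bond order from end to end of the path; the energies, electronic, in the gas phase, at B3LYP-D3(BJ)/def2-SVP, count from the complex of the two partners. This step's barrier is 28.9 kcal/mol and its reaction energy -17.4 kcal/mol. The saddle point in numbers: C3-C6 1.70 Å (bond order 0.68) and C2-O1 2.28 Å (bond order 0.16).

42%: so far, on the mean, the two forming bonds have come at the saddle point; over 251 steps of the class, computed alike, the median is 33%, and the middle eight tenths run from 26% to 44%: this step lies inside that span. Up to a reaction energy of -30.8 kcal/mol, their median, these steps make up the more downhill half, with saddle points at a median of 28%; the other half at 39%: in this class the bonds have come less far at the saddle points of the more downhill steps; this step is of the less downhill half. Three classes, computed alike and ordered by their median reaction energies, each with that median and, behind it, the median of how far the bonds have come at its saddle points: a 1,3-dipolar cycloaddition of an azimine to an alkyne, 158 steps: -51.5 kcal/mol, 30%; this step's class, 251 steps: -30.8 kcal/mol, 33%; a 1,5-shift of an acyl group between the two oxygens of an enol ester of a 1,3-dicarbonyl compound, 73 steps: +0.3 kcal/mol, 50%.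

Over the steps of this step's class the bond in C3-C6's place is the further along at the saddle point in 97 of every 100, the one in C2-O1's place in 0; in 3 the two are level or no call can be made; in this step C3-C6 is the further along. Within 11 points of the median of this step's class: there lie eight of ten or more of its steps, and so much a next step of the class has to allow for; less far the more downhill that next step is.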